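`C/[CH:4]=[CH:7]\[CH:5]=[O:1].CO[CH:8]=[CH2:6]`

Let us begin with what stands on the board. C4 carries a methyl group and is joined through C7 to the aldehyde carbon C5, which bears O1. On the other molecule, C8 carries a methoxy group and C6 is a bare methylene end. We write the whole step out so that everyone can follow the labels: `C/[CH:4]=[CH:7]\[CH:5]=[O:1].CO[CH:8]=[CH2:6]>>CO[C@@H:8]1[O:1][CH:5]=[CH:7][C@@H:4](C)[CH2:6]1`. Two bonds form, C4-C6 and O1-C8. In the drawn product, C7-C5 rises to a double bond, and C4-C7, C5-O1 and C6-C8 each drop to a single bond. The step drawn here, read from left to right, is a hetero-Diels-Alder reaction of a heterodiene with an alkene.

From these drawings alone, one would expect a good deal. The forecaster reasoned that the methoxy group on C8 should push electron density toward C6. It reasoned that C6 should be the nucleophilic end of that molecule and that C4 should be the electrophilic end of the other. The forecaster concluded that C4-C6 would form first and that O1-C8 would lag. The forecaster pictured a central transition state, since C4-C6 should be partly formed while O1-C8 should still be long. The forecaster judged the height of the barrier from two neutral partners meeting with no catalyst. The forecaster concluded that no intermediate would appear and that the path would run in one continuous stage.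

Now we turn to the calculation and walk the path from the reactant end. Let us fix our conventions. Unless the sentence names something else, read every energy as electronic energy at B3LYP-D3(BJ)/def2-SVP in the gas phase and every barrier as measured from the complex of the two partners. Charges are IAO charges and bond orders are Wiberg bond orders in the IAO basis.

We keep our eyes on C4-C6 and O1-C8. The point at 26% of the stretch of the path in which the bonds change has an electronic energy at B3LYP-D3(BJ)/def2-SVP in the gas phase of 16.4 kcal/mol above the complex of the two partners, with 2.14 Å for C4-C6 (bond order 0.33), 2.57 Å for O1-C8 (0.09). Where does the transition state lie? The transition state is reached at 37% of the stretch of the path in which the bonds change. The blind forecast that the transition state would be central does not hold: the two forming bonds have made 35% of their change in bond order at the transition state, on average: by that measure (under 40% early, over 60% late) it is early; where it lies on the way, in per cent of the stretch, is another measure.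

How high is that point? The calculation gives a 22.5 kcal/mol barrier at ωB97M-V/def2-TZVP//B3LYP-D3(BJ)/def2-SVP in the gas phase, in electronic energy, above the complex of the two partners. Along the path itself we read an 18.2 kcal/mol barrier at B3LYP-D3(BJ)/def2-SVP in the gas phase, in electronic energy, above the complex of the two partners. The blind forecast of 17.0 kcal/mol for the barrier in electronic energy above the complex of the two partners at B3LYP-D3(BJ)/def2-SVP in the gas phase lies 1.2 kcal/mol under the calculated value and counts as a hit.

Do C4-C6 and O1-C8 change together or one after the other? The blind forecast that C4-C6 would change before O1-C8 along the path holds: along the path O1-C8 lags behind C4-C6. In numbers, C4-C6 reaches half of its change at 35% of the stretch of the path in which the bonds change, and O1-C8 reaches half of its change at 69% of that stretch. As for the profile as a whole, the blind forecast that the path would run in one stage holds: the path has a single stage.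

Let us stop once more at C4-C6 and O1-C8. The point at 75% of the stretch of the path in which the bonds change has an electronic energy at B3LYP-D3(BJ)/def2-SVP in the gas phase of 3.8 kcal/mol above the complex of the two partners, with 1.58 Å for C4-C6 (bond order 0.93), 2.00 Å for O1-C8 (0.52). At 75% of that stretch the path is not yet at its end: the energy there lies 31.7 kcal/mol above the minimum at the product end of the path. For the whole step, the calculation finds a -27.9 kcal/mol reaction energy at B3LYP-D3(BJ)/def2-SVP in the gas phase, in electronic energy, between the minima at the two ends of the path.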